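`CCC(=O)[C:4]1=[C:2](Cl)[C:1](=O)[C:9](=[O:5])[N:7]1C`

In the ring of the reactant, C9 carries the carbonyl oxygen O5 and stands between N7, which bears the methyl group, and C1, a second carbonyl carbon. C4, the other ring neighbour of N7, bears the propanoyl group, and C2, joined to C4 by the ring double bond, bears the chlorine. The step as drawn is `CCC(=O)[C:4]1=[C:2](Cl)[C:1](=O)[C:9](=[O:5])[N:7]1C>>CCC(=O)/[C:4]([C:2](Cl)=[C:1]=O)=[N:7]\C.[C-:9]#[O+:5]`. As drawn, from left to right, this step is a loss of carbon monoxide from a pyrrole-2,3-dione to an imidoylketene. N7-C9 and C9-C1 break, and C9 leaves with O5 as carbon monoxide. In the open chain that remains, N7-C4 rises to a double bond, C2-C4 drops to a single bond and C1-C2 rises to a double bond.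

The forecaster reasoned that N7-C9 had amide character and would be somewhat stronger than an ordinary carbon-nitrogen single bond. It reasoned that two bonds would break in one step, and that the strengthening carbon-oxygen bond of the departing fragment would be nearly the only compensation. The forecaster argued that these costs would fix the height of the barrier. For the overall energy, the forecaster reasoned that the new ketene and imine double bonds and the carbon monoxide triple bond would nearly repay the two broken single bonds and the lost amide conjugation, but that they would fall just short.

Unless something else is named, an energy here is an electronic energy at ωB97M-V/def2-TZVP on geometries from B3LYP-D3(BJ)/def2-SVP in the gas phase, and a barrier is counted from the reactant at its lowest located minimum. The calculation arrives at a barrier of 46.8 kcal/mol in electronic energy above the reactant at its lowest located minimum at ωB97M-V/def2-TZVP//B3LYP-D3(BJ)/def2-SVP in the gas phase. The blind forecast of 37.0 kcal/mol for the barrier in electronic energy above the reactant at its lowest located minimum at ωB97M-V/def2-TZVP//B3LYP-D3(BJ)/def2-SVP in the gas phase lies 9.8 kcal/mol under the calculated value.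

The first correction leads to a barrier of 42.6 kcal/mol in electronic energy with zero-point energy above the reactant at its lowest located minimum at ωB97M-V/def2-TZVP//B3LYP-D3(BJ)/def2-SVP in the gas phase. Enthalpy stands at a barrier of 43.9 kcal/mol in enthalpy above the reactant at its lowest located minimum at ωB97M-V/def2-TZVP//B3LYP-D3(BJ)/def2-SVP in the gas phase. The harmonic treatment yields a barrier of 40.2 kcal/mol in free energy (harmonic, 1 atm) above the reactant at its lowest located minimum at ωB97M-V/def2-TZVP//B3LYP-D3(BJ)/def2-SVP in the gas phase, and the treatment of low modes yields a barrier of 41.1 kcal/mol in free energy (low modes after Grimme, 1 atm) above the reactant at its lowest located minimum at ωB97M-V/def2-TZVP//B3LYP-D3(BJ)/def2-SVP in the gas phase. The standard state of a free energy for a dissolved species is the fixed reference concentration at which its free energy is quoted. On that footing the two treatments give a barrier of 40.2 kcal/mol in free energy (harmonic, 1 M) above the reactant at its lowest located minimum at ωB97M-V/def2-TZVP//B3LYP-D3(BJ)/def2-SVP in the gas phase and a barrier of 41.1 kcal/mol in free energy (low modes after Grimme, 1 M) above the reactant at its lowest located minimum at ωB97M-V/def2-TZVP//B3LYP-D3(BJ)/def2-SVP in the gas phase.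

Turning to the level of theory, with the saddle point and the minima on both sides kept as optimised at B3LYP-D3(BJ)/def2-SVP, the barrier in electronic energy above the reactant at its lowest located minimum in the gas phase comes to 51.4 kcal/mol at B3LYP-D3(BJ)/def2-SVP, 50.7 kcal/mol at B3LYP/6-31G(d), 49.1 kcal/mol at B3LYP-D3(BJ)/6-31G(d), 54.2 kcal/mol at PBE0-D3(BJ)/def2-TZVP and 46.8 kcal/mol at ωB97M-V/def2-TZVP. Set against the geometries' own level, going from B3LYP-D3(BJ)/def2-SVP to B3LYP/6-31G(d)//B3LYP-D3(BJ)/def2-SVP, in electronic energy in the gas phase, moves the barrier, counted from the reactant at its lowest located minimum, by 0.7 kcal/mol, which counts as about the same. In the same comparison, going from B3LYP-D3(BJ)/def2-SVP to B3LYP-D3(BJ)/6-31G(d)//B3LYP-D3(BJ)/def2-SVP, in electronic energy in the gas phase, lowers the barrier, counted from the reactant at its lowest located minimum, by 2.3 kcal/mol. Lastly, going from B3LYP-D3(BJ)/def2-SVP to PBE0-D3(BJ)/def2-TZVP//B3LYP-D3(BJ)/def2-SVP, in electronic energy in the gas phase, raises the barrier, counted from the reactant at its lowest located minimum, by 2.8 kcal/mol.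

The step has a reaction energy of 33.2 kcal/mol in electronic energy between the minima at the two ends of the path at ωB97M-V/def2-TZVP//B3LYP-D3(BJ)/def2-SVP in the gas phase. The path also carries a reaction energy of 42.9 kcal/mol in electronic energy between the minima at the two ends of the path at B3LYP-D3(BJ)/def2-SVP in the gas phase. A further count yields a reaction energy of 34.4 kcal/mol in electronic energy between the separate, relaxed molecules of the two sides at ωB97M-V/def2-TZVP//B3LYP-D3(BJ)/def2-SVP in the gas phase. The blind forecast of 6.0 kcal/mol for the reaction energy in electronic energy between the separate, relaxed molecules of the two sides at ωB97M-V/def2-TZVP//B3LYP-D3(BJ)/def2-SVP in the gas phase lies 28.4 kcal/mol under the calculated value.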